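Look at what hangs on the reacting atoms of `CC(=O)N(C)[C:7]1=[CH:1][C@@H:3]2[CH:5]=[CH:4][C@H:2]1O2`. C7 carries the amide nitrogen, and that nitrogen also bears a methyl group and an acetyl group. C7 is double-bonded to C1, which carries a single hydrogen. The skeleton as drawn is a six-membered carbon ring spanned by one oxygen atom. The two bridgeheads, C2 and C3, each carry a hydrogen and share that oxygen. C2 is joined to C7 and C3 is joined to C1. The other carbon bridge is a plain double bond between C4 and C5, with a hydrogen on each. C4 is bonded to C2 and C5 is bonded to C3.

Two fragmentations start from this one structure, and each breaks two carbon-carbon bonds to the bridgeheads while the oxygen stays put. On path 2, C3-C1 and C2-C7 break. The amide-bearing bridge leaves as `C#CN(C)C(C)=O`, and the bare furan `[cH:4]1[cH:5][cH:3]o[cH:2]1` remains. On path 1, C3-C5 and C2-C4 break. The bare bridge leaves as acetylene, `C#C`, and the amide stays on the ring in `CC(=O)N(C)c1ccoc1`. Written out, path 2 is `CC(=O)N(C)[C:7]1=[CH:1][C@H:3]2O[C@@H:2]1[CH:4]=[CH:5]2>>CC(=O)N(C)[C:7]#[CH:1].o1[cH:3][cH:5][cH:4][cH:2]1` and path 1 is `CC(=O)N(C)[C:7]1=[CH:1][C@H:3]2O[C@@H:2]1[CH:4]=[CH:5]2>>CC(=O)N(C)[c:7]1[cH:1][cH:3]o[cH:2]1.[CH:5]#[CH:4]`.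

From these structures the forecaster reasoned that the nitrogen would sit comfortably on a ring carbon of the furan where its lone pair could conjugate into the ring. The forecaster reasoned that an alkyne carbon would tolerate the nitrogen poorly. It argued that the product side of path 1 should therefore lie lower. It expected that this stabilization would carry into the barrier. The forecaster also reasoned that the nascent C2-C7 double bond on path 1 would conjugate with the nitrogen lone pair. On path 2 the nitrogen would have to help build a triple bond, and it should do that less effectively. The forecaster expected that path 1 would have the lower barrier.

The level is ωB97M-V/def2-TZVP//B3LYP-D3(BJ)/def2-SVP in the gas phase and the energies are given in electronic energy, unless something else is named; a barrier is counted from the reactant at its lowest located minimum. For the two barriers, the blind forecast that path 1 would have the lower barrier does not hold: the barrier in electronic energy above the reactant at its lowest located minimum at ωB97M-V/def2-TZVP//B3LYP-D3(BJ)/def2-SVP in the gas phase on path 2, 44.4 kcal/mol, and that on path 1, 43.4 kcal/mol, are about the same.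

Now to the two saddle points. Charges are IAO charges and bond orders are Wiberg bond orders in the IAO basis, at B3LYP-D3(BJ)/def2-SVP. Start with the departing amide bridge. C2-C7 at the transition state of path 2, 2.38 Å, is longer than C3-C1, 2.02 Å. Now the bare bridge. C2-C4 at the transition state of path 1, 2.14 Å, is shorter than C3-C5, 2.19 Å, and at the transition state of path 1, C3-C5 and C2-C4 are about equally far along. As for where each saddle point sits on its path, the transition state is late in both paths.

Back to the energies, for the comparison a synthetic chemist cares about. Set side by side, the barrier in electronic energy above the reactant at its lowest located minimum at ωB97M-V/def2-TZVP//B3LYP-D3(BJ)/def2-SVP in the gas phase of path 1 and that of path 2 lie 1.0 kcal/mol apart, which counts as about the same. Path 1 and path 2 lie too close to name a winner.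

The bridgeheads come next, the atoms that give up a carbon neighbour on either path. The two paths are about the same in the charge on C3 and the charge on C2, all at the transition state. Then look at the carbons of each departing bridge. C7 is the carbon with the nitrogen on it, and C1 is the one with the hydrogen. Path 2 shows C7 with a charge of -0.01 e at the transition state of path 2 and C1 with a charge of -0.28 e. On the bare bridge, each carbon has one hydrogen and no other substituent. Path 1 has C4 with a charge of -0.22 e at the transition state of path 1 and C5 with a charge of -0.23 e.

The separated products are the next thing to compare. The reaction energy in electronic energy between the separate, relaxed molecules of the two sides at ωB97M-V/def2-TZVP//B3LYP-D3(BJ)/def2-SVP in the gas phase on path 1, 19.1 kcal/mol, is higher than that on path 2, 17.1 kcal/mol. At this level, the forecaster's guess that the product side of path 1 would lie lower does not hold. The energies from the geometry stage round off the comparison, where the barrier in electronic energy above the reactant at its lowest located minimum at B3LYP-D3(BJ)/def2-SVP in the gas phase on path 2, 37.6 kcal/mol, and that on path 1, 38.6 kcal/mol, are about the same.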